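`C[C:2](C)=[N:1][CH2:6][CH:3](N)[OH:4]`

Bonds first. C2-H4 forms. O4-H4 breaks. C3-C6 breaks. Those three are the skeleton of the step, and I write them down before anything else.

Now I read the starting structure, `C[C:2](C)=[N:1][CH2:6][CH:3](N)[OH:4]`. N1 is doubly bonded to C2, which carries two methyl groups. N1 is also tied to the methylene C6. C6 is tied to C3, and C3 holds an amino group and the hydroxyl O4 with its hydrogen H4. I commit to that connectivity.

Next, the bookkeeping of the double bonds. C3-O4 rises to a double bond. C6-N1 rises to a double bond. C2-N1 drops to a single bond. The molecule splits into two fragments, `N[CH:3]=[O:4]` and `C[CH:2](C)[N:1]=[CH2:6]`. H4 ends up on C2, between the two methyl groups.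

I count the reacting atoms: N1, C2, H4, O4, C3, C6. At the saddle point the reacting atoms form a ring of six atoms. Good, that is the step.

Now I need energies, and an energy needs a convention. For everything below, the level is B3LYP-D3(BJ)/def2-SVP in the gas phase and the energies are given in electronic energy, unless something else is named; a barrier is counted from the minimum at the reactant end of the path. The saddle point and the minima on both sides were optimised at that level, and every other level is a single point on those geometries.

My questions are these. How high is the barrier at each level? What is the reaction energy at each level? By how much does each of the other levels differ from the geometry's own level?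

Barriers come before the rest. In the calculation, on the geometries optimised at B3LYP-D3(BJ)/def2-SVP, the saddle point's and those of the minima on both sides, the barrier in electronic energy above the minimum at the reactant end of the path in the gas phase comes to 37.9 kcal/mol at B3LYP-D3(BJ)/def2-SVP, 39.1 kcal/mol at B3LYP/def2-SVP, 46.7 kcal/mol at M06-2X/def2-TZVP and 48.3 kcal/mol at ωB97M-V/def2-TZVP.

Then the reaction energies, in the same order of levels. The geometry's own level yields a reaction energy of -3.5 kcal/mol in electronic energy between the minima at the two ends of the path at B3LYP-D3(BJ)/def2-SVP in the gas phase. The next level has a reaction energy of -4.5 kcal/mol in electronic energy between the minima at the two ends of the path at B3LYP/def2-SVP//B3LYP-D3(BJ)/def2-SVP in the gas phase. After it comes a reaction energy of 0.8 kcal/mol in electronic energy between the minima at the two ends of the path at M06-2X/def2-TZVP//B3LYP-D3(BJ)/def2-SVP in the gas phase. The fourth value is a reaction energy of -0.4 kcal/mol in electronic energy between the minima at the two ends of the path at ωB97M-V/def2-TZVP//B3LYP-D3(BJ)/def2-SVP in the gas phase.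

Now the shifts of the barrier, one level at a time. Set against B3LYP-D3(BJ)/def2-SVP, B3LYP/def2-SVP//B3LYP-D3(BJ)/def2-SVP raises the barrier, counted from the minimum at the reactant end of the path, by 1.2 kcal/mol, both in electronic energy in the gas phase. Set against B3LYP-D3(BJ)/def2-SVP, M06-2X/def2-TZVP//B3LYP-D3(BJ)/def2-SVP raises the barrier, counted from the minimum at the reactant end of the path, by 8.9 kcal/mol, both in electronic energy in the gas phase. Set against B3LYP-D3(BJ)/def2-SVP, ωB97M-V/def2-TZVP//B3LYP-D3(BJ)/def2-SVP raises the barrier, counted from the minimum at the reactant end of the path, by 10.5 kcal/mol, both in electronic energy in the gas phase.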